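`CC[N:1]=[N+:4]=[N-:7].COC(=O)C[C:6]#[CH:2]>>CC[n:1]1[n:4][n:7][c:6](CC(=O)OC)[cH:2]1`

`N#CC[N:1]=[N+:4]=[N-:7].COC(=O)C[C:6]#[CH:2]>>COC(=O)C[c:6]1[n:7][n:4][n:1](CC#N)[cH:2]1`

One class holds both reactions shown: taken from left to right as drawn, either one is a 1,3-dipolar cycloaddition of an azide to an alkyne.

The single change is on N1: the ethyl member carries an ethyl group there, the cyanomethyl member a cyanomethyl group. On the left-hand side of each reaction stand two molecules: an organic azide with its chain of N1, N4 and N7, and the same alkyne, whose terminal carbon C2 bears hydrogen and whose inner carbon C6 bears the side chain with the methyl ester. On the right-hand side stands one molecule, a triazole, with a ring of five atoms: N1, N4, N7, C6 and C2. In both reactions the right-hand side has two bonds that the left-hand side lacks, N1-C2 and N7-C6, and these close the ring. No link between atoms is cut as drawn: N1, N4 and N7 stay connected, and C2 and C6 stay joined, but the triple bond between those two carbons is gone. The changed group sits directly on N1, an atom that takes on a new bond, on the left-hand side and the right-hand side alike. Both groups reach N1 through a methylene carbon; two bonds out from N1, the ethyl group ends in a methyl carbon and the cyanomethyl group in the cyano group.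

The same structures, those optimised at B3LYP-D3(BJ)/def2-SVP, are used at both levels; the reaction energies compared are electronic ones, for the gas phase; a reaction energy is, for both members, the difference between the separate, relaxed molecules of the two sides, left-hand side subtracted from right-hand side; which member has the lower, that is the more negative, reaction energy is said only for differences above 1.0 kcal/mol. The ethyl member's reaction energy at B3LYP-D3(BJ)/def2-SVP amounts to -78.4 kcal/mol, the cyanomethyl member's to -77.5 kcal/mol: a difference of 0.9 kcal/mol, too close to call. For the reaction energy at ωB97M-V/def2-TZVP the calculation returns -78.4 kcal/mol for the ethyl member and -76.7 kcal/mol for the cyanomethyl member; the ethyl member's reaction energy is the lower of the two, by 1.7 kcal/mol. The difference, the cyanomethyl member's reaction energy less the ethyl member's, is what a formal exchange would cost or give: the cyanomethyl member's reaction forwards together with the ethyl member's backwards. On going from B3LYP-D3(BJ)/def2-SVP to ωB97M-V/def2-TZVP the reaction energy of the ethyl member shifts by 0.0 kcal/mol, the one of the cyanomethyl member by +0.8 kcal/mol; the difference between the two changes by 0.8 kcal/mol, from +0.9 kcal/mol to +1.7 kcal/mol. For this class the count runs over 420 pairs, which draw on 327 reactions: 0.4 kcal/mol is the median size of a difference's change, 0.6 kcal/mol that of a reaction energy's shift; in eight pairs out of ten the change is 0.8 kcal/mol or less; ranking is possible at B3LYP-D3(BJ)/def2-SVP for 264 pairs: at ωB97M-V/def2-TZVP the ranking comes out the same in 237, opposite in none, too close to call in 27; the pairs counted for the class include this pair. Given a further pair from this class, take the difference as it stands at B3LYP-D3(BJ)/def2-SVP and use that value at ωB97M-V/def2-TZVP: eight pairs out of ten stay within 0.8 kcal/mol; of the 264 ranked pairs the ranking survives in 237; one reaction energy alone shifts by 0.6 kcal/mol in the median, more than the 0.4 kcal/mol of a difference but short of double; the counts compare one setting with the other and give no verdict on either level. In this pair the difference changes by 0.8 kcal/mol, within the rule's 0.8 kcal/mol; at B3LYP-D3(BJ)/def2-SVP no lower member can be named, while at ωB97M-V/def2-TZVP the ethyl member lies lower.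

How often such an estimate holds was counted on some computed cases of the class; for further cases it may hold less often.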